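`[CH2:7]=[O+:1][O-:5].CC/[CH:3]=[CH:9]/C=O`

What does trading the ethyl group on C3 for a methoxy group do to this cycloaddition?

I start from the drawings. The ethyl member is `[CH2:7]=[O+:1][O-:5].CC/[CH:3]=[CH:9]/C=O>>CC[C@@H:3]1[CH2:7][O:1][O:5][C@H:9]1C=O`. The methoxy member is `[CH2:7]=[O+:1][O-:5].CO/[CH:3]=[CH:9]/C=O>>CO[C@H:3]1[CH2:7][O:1][O:5][C@@H:9]1C=O`. Both take the same partner, `[CH2:7]=[O+:1][O-:5]`, with a positive charge on O1 and a negative charge on O5. C7 is its carbon end and O5 its oxygen end. Two bonds form: C7-C3 and O5-C9. C3-C9 drops to a single bond, and C7-O1 drops to a single bond too. The product is a five-membered ring with an oxygen-oxygen bond in it.

Now the change. The varied group sits on C3, an atom that gains a bond. In the ethyl member a carbon is attached there, in the methoxy member an oxygen. The formyl group on C9 stays in both. That leaves me three open questions. Does the barrier move, and in which direction? How far has each new bond come at the saddle point? What charge sits on C3 and C9?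

Energies come first. Barriers are counted from the separated molecules; unless something else is named they are given in electronic energy, in the gas phase, at ωB97M-V/def2-TZVP//B3LYP-D3(BJ)/def2-SVP. For this swap the calculation finds that going from the ethyl member to the methoxy member raises the barrier in electronic energy above the separated molecules at ωB97M-V/def2-TZVP//B3LYP-D3(BJ)/def2-SVP in the gas phase by 3.5 kcal/mol, from -3.2 kcal/mol to 0.3 kcal/mol.

Now I look at each transition state. By bond order is meant the Wiberg bond order in the IAO basis, by charge the IAO charge, at B3LYP-D3(BJ)/def2-SVP. I take C7-C3 to begin with, the bond at the carbon that carries the group. How far has it come? The share of its change in bond order that C7-C3 has made at the transition state of the ethyl member, 20%, is smaller than that at the transition state of the methoxy member, 36%. Then O5-C9, at the neighbouring carbon. The share of its change in bond order that O5-C9 has made at the transition state of the ethyl member, 14%, is smaller than that at the transition state of the methoxy member, 23%. Where do the two saddle points sit on their paths? The transition state is early in both members.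

I move to the end of the step. The two products differ in that one group on C3. In the calculation, the reaction energy in electronic energy between the separate, relaxed molecules of the two sides at ωB97M-V/def2-TZVP//B3LYP-D3(BJ)/def2-SVP in the gas phase for the ethyl member, -66.8 kcal/mol, is lower than that for the methoxy member, -61.0 kcal/mol. Beside the barriers I opened with I place a second pair: the barrier in electronic energy above the separated molecules at B3LYP-D3(BJ)/def2-SVP in the gas phase for the methoxy member, -4.7 kcal/mol, is higher than that for the ethyl member, -7.4 kcal/mol.

Back to the saddle points for the charges. C3 carries the changed group. What sits on it? The charge on C3 at the transition state of the methoxy member, 0.08 e, is more positive than that at the transition state of the ethyl member, -0.11 e. And on C9, the other end of the old double bond? The charge on C9 at the transition state of the ethyl member, -0.15 e, is more positive than that at the transition state of the methoxy member, -0.19 e. At the two ends of the partner, the two members are about the same in the charge on C7 and the charge on O5, all at the transition state.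

Does the charge on C9 go along with the barrier?

In this pair the lower barrier in electronic energy above the separated molecules at ωB97M-V/def2-TZVP//B3LYP-D3(BJ)/def2-SVP in the gas phase goes with the less negative charge on C9 at the transition state.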